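`C[C@@H](c1ccccc1F)[CH:2]=[O+:7][BH3-:8]`

Look at the drawing and start with the atoms that react. C2 carries one hydrogen and is double-bonded to O7, and its other neighbour is a carbon bearing a methyl group and an ortho-fluorophenyl ring. O7 has a formal positive charge and is bonded to B8, which has a formal negative charge and three hydrogens, H8 among them. You can write the step like this: `C[C@@H](c1ccccc1F)[CH:2]=[O+:7][BH3-:8]>>C[C@@H](c1ccccc1F)[CH2:2][O:7][BH2:8]`. As drawn, from left to right, this step is a hydride shift from boron to carbon in the Lewis adduct of a borane and a carbonyl compound. What changes? H8-C2 forms and B8-H8 breaks, and C2-O7 drops to a single bond.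

Take the blind forecast next. The forecaster reasoned that the hydride had to swing from boron to carbon through a tight geometry, so a barrier should remain. It reasoned that the charged oxygen and boron should supply a large driving force. The forecaster argued that a neutral product with a strong boron-oxygen bond should form at the cost of only a weak boron-hydrogen bond and the pi component of the carbon-oxygen bond. The forecaster expected a strongly exothermic step.

How high is the climb, then? Settle the terms of the count: unless something else is named, barriers are counted from the reactant at its lowest located minimum and given in electronic energy, in the gas phase, at ωB97M-V/def2-TZVP//B3LYP-D3(BJ)/def2-SVP. The calculation gives a barrier of 14.1 kcal/mol in electronic energy above the reactant at its lowest located minimum at ωB97M-V/def2-TZVP//B3LYP-D3(BJ)/def2-SVP in the gas phase. The blind forecast of 12.0 kcal/mol for the barrier in electronic energy above the reactant at its lowest located minimum at ωB97M-V/def2-TZVP//B3LYP-D3(BJ)/def2-SVP in the gas phase turned out 2.1 kcal/mol too low.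

From where do you count? Start at the minimum that the path itself ends in, and you get a barrier of 12.4 kcal/mol in electronic energy above the minimum at the reactant end of the path at ωB97M-V/def2-TZVP//B3LYP-D3(BJ)/def2-SVP in the gas phase.

What if you vary the level? One set of structures, the saddle point and the minima on both sides as optimised at B3LYP-D3(BJ)/def2-SVP, gives a barrier in electronic energy above the reactant at its lowest located minimum in the gas phase of 16.1 kcal/mol at B3LYP-D3(BJ)/def2-SVP, 15.0 kcal/mol at M06-2X/6-31G(d), 13.7 kcal/mol at PBE0-D3(BJ)/def2-TZVP, 14.1 kcal/mol at ωB97X-D/6-311+G(d,p) and 14.1 kcal/mol at ωB97M-V/def2-TZVP. Now take two of these against the geometry's own level. Set against B3LYP-D3(BJ)/def2-SVP, PBE0-D3(BJ)/def2-TZVP//B3LYP-D3(BJ)/def2-SVP lowers the barrier, counted from the reactant at its lowest located minimum, by 2.4 kcal/mol; both barriers are in electronic energy in the gas phase. A second functional gets the same test: set against B3LYP-D3(BJ)/def2-SVP, ωB97X-D/6-311+G(d,p)//B3LYP-D3(BJ)/def2-SVP lowers the barrier, counted from the reactant at its lowest located minimum, by 2.0 kcal/mol; both barriers are in electronic energy in the gas phase.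

What does a continuum solvent do to the count? At B3LYP-D3(BJ)/def2-SVP, in electronic energy, a conductor-like polarizable continuum model of toluene in place of the gas phase raises the barrier, counted from the reactant at its lowest located minimum, by 1.6 kcal/mol, and at B3LYP-D3(BJ)/def2-SVP, in electronic energy, the SMD (solvation model based on density) continuum model of toluene in place of the gas phase raises the barrier, counted from the reactant at its lowest located minimum, by 1.7 kcal/mol. The second solvent comes next: at B3LYP-D3(BJ)/def2-SVP, in electronic energy, a conductor-like polarizable continuum model of acetonitrile in place of the gas phase raises the barrier, counted from the reactant at its lowest located minimum, by 2.7 kcal/mol, and at B3LYP-D3(BJ)/def2-SVP, in electronic energy, the SMD (solvation model based on density) continuum model of acetonitrile in place of the gas phase raises the barrier, counted from the reactant at its lowest located minimum, by 3.1 kcal/mol.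

Where does the step lead? The step ends in a -39.8 kcal/mol reaction energy in electronic energy between the minima at the two ends of the path at ωB97M-V/def2-TZVP//B3LYP-D3(BJ)/def2-SVP in the gas phase. The path also carries a -39.1 kcal/mol reaction energy in electronic energy between the minima at the two ends of the path at B3LYP-D3(BJ)/def2-SVP in the gas phase. You also have a -38.7 kcal/mol reaction energy in electronic energy between the reactant and the product, each at its lowest located minimum at ωB97M-V/def2-TZVP//B3LYP-D3(BJ)/def2-SVP in the gas phase. The blind forecast of -35.0 kcal/mol for the reaction energy in electronic energy between the reactant and the product, each at its lowest located minimum at ωB97M-V/def2-TZVP//B3LYP-D3(BJ)/def2-SVP in the gas phase turned out 3.7 kcal/mol too high.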